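Which bonds have to be made and broken here, label by label? Take the step as drawn: `FC(F)(F)c1cccc[n:1]1.Clc1ccc([C:2](=[O:5])[O:9][OH:6])cc1>>FC(F)(F)c1cccc[n+:1]1[O-:6].Clc1ccc([C:2]([OH:5])=[O:9])cc1`. The step drawn here, read from left to right, is an oxidation of a pyridine at nitrogen to its N-oxide by a peracid. Two bonds are new on the product side, N1-O6 and H6-O5. Two are gone, O6-H6 and O6-O9. Now, what are you looking at on the left? One molecule is the pyridine: N1 stands in a six-membered ring, and a trifluoromethyl group sits on the ring carbon next to N1. The other is the peracid. Its carbon C2 carries O5 by a double bond and O9 by a single bond, O9 is joined to O6, and O6 carries H6. C2 also stands on a benzene ring, with a chlorine atom para to it. And on the right? One product is the N-oxide, where N1 has a positive formal charge and O6, bonded to N1 alone, has a negative one. The other is para-chlorobenzoic acid, a carboxylic acid with the same chlorinated ring on C2. Which atoms change partners? O6 passes from O9 to N1, and H6 passes from O6 to O5. What happens at C2, then? C2-O5 drops to a single bond, and O9-C2 rises to a double bond. Electronic energies in the gas phase are used throughout; only the level of the energy changes: the geometries are those of B3LYP-D3(BJ)/def2-SVP; each reaction energy is taken between the separate, relaxed molecules of the two sides. This step's reaction energy reads -23.5 kcal/mol at B3LYP-D3(BJ)/def2-SVP and -21.3 kcal/mol at B3LYP-D3(BJ)/def2-TZVP: the reaction energy shifts by +2.2 kcal/mol. Among the 58 steps counted for this class, the same change of level shifts the reaction energy by +0.9 kcal/mol in the median, by +0.8 kcal/mol to +1.5 kcal/mol in eight of ten; this step is among those counted and lies over that span. On a further step of the class, add 0.9 kcal/mol to its reaction energy at B3LYP-D3(BJ)/def2-SVP to estimate the one at B3LYP-D3(BJ)/def2-TZVP, usually to within 0.6 kcal/mol (how far the span above reaches from its median); what the margin covers is the shift's spread among the counted steps, not the error of either level. This step by the rule: -23.5 kcal/mol plus 0.9 kcal/mol comes to -22.6 kcal/mol, against -21.3 kcal/mol at B3LYP-D3(BJ)/def2-TZVP; 1.3 kcal/mol apart, outside the margin.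

How often such an estimate holds was counted on some computed cases of the class; for further cases it may hold less often.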